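In `FC(F)(F)[C:5]#[N+:9][O-:6]`, C5 carries a trifluoromethyl group and is triply bonded to N9, which bears a formal positive charge; N9 is singly bonded to O6, which bears a formal negative charge. This molecule is trifluoroacetonitrile oxide, and its three atoms C5, N9 and O6 form a chain with the trifluoromethyl group at the carbon end and the oxygen at the other end. The partner, `CN(C)/[CH:3]=[CH:1]/C#N`, is an acrylonitrile with a dimethylamino group on the carbon remote from the cyano group. Its double bond joins C3 and C1. C3 carries the dimethylamino group, attached through nitrogen, and one hydrogen; C1 carries the cyano group, attached through its carbon, and one hydrogen. The two groups are drawn trans across the double bond. The whole change is written as `FC(F)(F)[C:5]#[N+:9][O-:6].CN(C)/[CH:3]=[CH:1]/C#N>>CN(C)[C@H:3]1[C:5](C(F)(F)F)=[N:9][O:6][C@@H:1]1C#N`. The carbon end of the chain joins C3 and the oxygen end joins C1: C5-C3 forms and O6-C1 forms, while C5-N9 drops to a double bond and C3-C1 drops to a single bond. The product, `CN(C)[C@H:3]1[C:5](C(F)(F)F)=[N:9][O:6][C@@H:1]1C#N`, is an isoxazoline, a five-membered ring that holds oxygen and nitrogen as neighbours. Read round the ring, the atoms run O6, N9, C5, C3, C1, and C1 is bonded back to O6. The trifluoromethyl group stays on C5, now the ring carbon doubly bonded to N9. The dimethylamino group stays on C3, the ring carbon between C5 and C1. The cyano group stays on C1, the ring carbon bonded to O6. C3 and C1 each keep their hydrogen and are drawn as stereocentres. As drawn, this reaction is a 1,3-dipolar cycloaddition of a nitrile oxide to an alkene; a card of that class is counted over 33 such reactions that we have computed ourselves, each with a path that joins its two ends; all of them pair a nitrile oxide with an (E)-1,2-disubstituted alkene, and vary in the group on the nitrile oxide's carbon and in the (E) group on the beta carbon of the unsaturated nitrile. A barrier counts from the separated molecules; all energies are electronic, at ωB97M-V/def2-TZVP//B3LYP-D3(BJ)/def2-SVP in the gas phase. Eight of ten barriers of the card lie between 10.8 kcal/mol and 21.3 kcal/mol; the median is 14.0 kcal/mol. Tried on its own members, each left out in turn, the median of the others misses the calculated barrier by 4.5 kcal/mol on the mean; 9% of these estimates lie within two kcal/mol. For this reaction the estimate, the median of the other members, is 14.0 kcal/mol. The calculation gives a barrier of 18.5 kcal/mol. That lies inside the span of the card's middle eight tenths. The estimate came out 4.5 kcal/mol too low, a miss about as large as the card's mean error of 4.5 kcal/mol. At the saddle point, for C5-C3 eight of ten of the card's reactions have 2.04 Å to 2.20 Å, the card estimates 2.14 Å, and the calculation gives 2.13 Å; for O6-C1 eight of ten of the card's reactions have 2.25 Å to 2.45 Å, the card estimates 2.32 Å, and the calculation gives 2.26 Å. By how far its bonds have changed, this is an early transition state.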